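As drawn in `c1ccc([C:8]#[N+:3][N-:2][C:1](c2ccoc2)=[O:7])cc1>>c1ccc(-[c:8]2[o:7][c:1](-c3ccoc3)[n:2][n:3]2)cc1`, a phenyl ring sits on C8 and a furan ring sits on C1, the furan joined through a carbon that is not adjacent to its own oxygen. The step drawn here, read from left to right, is a ring closure of an N-acyl nitrile imine to a 1,3,4-oxadiazole.

The reactant `[O:7]=[C:1]([N-:2][N+:3]#[C:8]c1ccccc1)c1ccoc1` is a neutral open-chain molecule with two formal charges. Its chain runs from C8 through N3 and N2 to C1, and O7 stands on C1 as the oxygen of a carbonyl group. N3 carries the positive formal charge and N2 the negative one. C8 is bonded to its phenyl ring and to N3 alone; C1 is bonded to its furan ring, to N2 and to O7; O7 is bonded to C1 alone. None of these atoms bears a hydrogen, and both rings stand outside the chain.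

C8 and O7 lie four bonds apart along that chain, and the new bond C8-O7 forms between them. It is the one bond that forms, none breaks, and reactant and product are isomers. Three further bonds change order. With the product written in alternating double and single bonds, N2-C1 rises to a double bond, C1-O7 drops to a single bond, and C8-N3 is a double bond where the reactant has a triple bond.

The product `c1ccc(-[c:8]2[n:3][n:2][c:1](-c3ccoc3)[o:7]2)cc1` carries a new five-membered ring of one oxygen, two nitrogens and two carbons. C8 and C1 each keep their ring and are each bonded to O7, and N2 and N3 stand neutral, bonded to each other.

Gas phase, electronic energies, barriers from the reactant at its lowest located minimum; the geometries come from B3LYP-D3(BJ)/def2-SVP. Between B3LYP-D3(BJ)/def2-SVP and B3LYP-D3(BJ)/def2-TZVP this step's barrier moves by +0.1 kcal/mol: from 6.5 kcal/mol to 6.6 kcal/mol. For that change the class's median is -0.2 kcal/mol over 97 steps computed alike; eight of ten lie between -0.9 kcal/mol and -0.1 kcal/mol; this step lies over the upper end of that span. Between B3LYP-D3(BJ)/def2-SVP and B3LYP-D3(BJ)/def2-TZVP the class's median move is small, -0.2 kcal/mol: on a next step of this class computed alike it is the allowance that counts: 0.7 kcal/mol around the barrier at B3LYP-D3(BJ)/def2-SVP with the median added, as in eight of ten or more of these steps. For this step the sum is 6.3 kcal/mol and the barrier at B3LYP-D3(BJ)/def2-TZVP 6.6 kcal/mol: 0.3 kcal/mol apart, within the allowance; that allowance is the span's longer side: a step can lie beyond the nearer end of the span and within the allowance; without the median added the miss is 0.1 kcal/mol; this step is one of the 97 steps counted.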